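Which four paths lead from the dipole `C1C[N+:9]([O-:5])=[CH:8]C1` and the alkene `C[C:3]([N+](=O)[O-])=[CH2:2]` to a bicyclic product, how high is the barrier on each, and what goes with that barrier?

All four paths start from the same two molecules and are single reaction steps. The dipole is a ring of five atoms in which N9 carries O5 and is double bonded to C8. The alkene has a methylene end, C2, and a second carbon, C3, which bears a methyl group and a nitro group. On every path, both ends of the dipole, O5 and C8, become bonded to the two alkene carbons. Two bonds form on each path, and the reacting atoms form a ring of five atoms at each transition state. C8-N9 drops to a single bond on each path, and C2-C3 drops to a single bond as well.

The fork lies in which alkene carbon meets which end of the dipole. With the substituted carbon at oxygen, O5-C3 and C8-C2 form, and the exo and endo paths end in `C[C@:3]1([N+](=O)[O-])[CH2:2][C@@H:8]2CCC[N:9]2[O:5]1` and `C[C@@:3]1([N+](=O)[O-])[CH2:2][C@@H:8]2CCC[N:9]2[O:5]1`. With the substituted carbon at carbon, C8-C3 and O5-C2 form, and the exo and endo paths end in `C[C@:3]1([N+](=O)[O-])[CH2:2][O:5][N:9]2CCC[C@@H:8]21` and `C[C@@:3]1([N+](=O)[O-])[CH2:2][O:5][N:9]2CCC[C@@H:8]21`. Exo and endo are named by the nitro group, and the two products of one pair differ in their drawn configuration at C3.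

The charges are IAO charges and the bond orders are of Wiberg's kind, in the IAO basis, at B3LYP-D3(BJ)/def2-SVP. Three things are open. How far have the new bonds come at each transition state? How high is each barrier? What goes with the barrier across the four?

Start with the bonds. In the pair with the substituted carbon at oxygen, the two forming bonds have made 37% of their change in bond order on average at the transition state of the exo substituted carbon at oxygen path, and the two forming bonds have made 39% of their change in bond order on average at the transition state of the endo substituted carbon at oxygen path. In the pair with the substituted carbon at carbon, the two forming bonds have made 42% of their change in bond order on average at the transition state of the exo substituted carbon at carbon path, and the two forming bonds have made 42% of their change in bond order on average at the transition state of the endo substituted carbon at carbon path.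

Now the barriers. Unless the sentence names something else, read every energy as electronic energy at ωB97M-V/def2-TZVP on geometries from B3LYP-D3(BJ)/def2-SVP in the gas phase and every barrier as measured from the separated molecules. With the substituted carbon at oxygen, the calculation gives a 7.4 kcal/mol barrier in electronic energy above the separated molecules at ωB97M-V/def2-TZVP//B3LYP-D3(BJ)/def2-SVP in the gas phase on the exo substituted carbon at oxygen path. Its endo partner shows a 6.4 kcal/mol barrier in electronic energy above the separated molecules at ωB97M-V/def2-TZVP//B3LYP-D3(BJ)/def2-SVP in the gas phase on the endo substituted carbon at oxygen path. With the substituted carbon at carbon, the calculation arrives at a 5.5 kcal/mol barrier in electronic energy above the separated molecules at ωB97M-V/def2-TZVP//B3LYP-D3(BJ)/def2-SVP in the gas phase on the exo substituted carbon at carbon path. Its endo partner comes to a 1.6 kcal/mol barrier in electronic energy above the separated molecules at ωB97M-V/def2-TZVP//B3LYP-D3(BJ)/def2-SVP in the gas phase on the endo substituted carbon at carbon path.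

How do the four compare? The endo substituted carbon at carbon path is favoured over the exo substituted carbon at carbon path, of the paths computed. From the exo substituted carbon at carbon path to the endo substituted carbon at carbon path the barrier in electronic energy above the separated molecules at ωB97M-V/def2-TZVP//B3LYP-D3(BJ)/def2-SVP in the gas phase goes down by 3.9 kcal/mol, from 5.5 kcal/mol to 1.6 kcal/mol. Across the four paths, the calculation has a range of 5.8 kcal/mol between the lowest and the highest value of the barrier in electronic energy above the separated molecules at ωB97M-V/def2-TZVP//B3LYP-D3(BJ)/def2-SVP in the gas phase in the series. Of the remaining pair, the barrier in electronic energy above the separated molecules at ωB97M-V/def2-TZVP//B3LYP-D3(BJ)/def2-SVP in the gas phase on the exo substituted carbon at carbon path, 5.5 kcal/mol, and that on the endo substituted carbon at oxygen path, 6.4 kcal/mol, are about the same.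

In what do the four transition states differ? Take the two new bonds on each path: which of them has come further? At the transition state of the exo substituted carbon at oxygen path, C8-C2 is further along than O5-C3, and at the transition state of the endo substituted carbon at oxygen path, O5-C3 is less advanced than C8-C2. At the transition state of the exo substituted carbon at carbon path, O5-C2 is further along than C8-C3, and O5-C2 is further along than C8-C3 at the transition state of the endo substituted carbon at carbon path. How even is the making of the two bonds? In rising order of the synchronicity at the transition state: the endo substituted carbon at carbon path, 0.62; the exo substituted carbon at carbon path, 0.68, and the exo substituted carbon at oxygen path, 0.72, and the endo substituted carbon at oxygen path, 0.73, about the same. And where does each transition state stand along its path? The transition state of the exo substituted carbon at oxygen path is early, and the transition state of the endo substituted carbon at oxygen path is early. Likewise, the transition state of the exo substituted carbon at carbon path is central, and the transition state of the endo substituted carbon at carbon path is central.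

The oxygen atom of the dipole, O5, is the next place to look. In rising order of the charge on O5 at the transition state: the endo substituted carbon at oxygen path, -0.40 e, and the exo substituted carbon at oxygen path, -0.40 e, about the same; the exo substituted carbon at carbon path, -0.37 e, and the endo substituted carbon at carbon path, -0.36 e, about the same. Does the charge on O5 go along with the barrier here? Among the four paths, in every pair that differs in both, the lower barrier in electronic energy above the separated molecules at ωB97M-V/def2-TZVP//B3LYP-D3(BJ)/def2-SVP in the gas phase goes with the less negative charge on O5 at the transition state; in one further pair the barrier differs though that charge does not. Now the reaction energies. In rising order of the reaction energy in electronic energy between the separate, relaxed molecules of the two sides at ωB97M-V/def2-TZVP//B3LYP-D3(BJ)/def2-SVP in the gas phase: the exo substituted carbon at oxygen path, -38.0 kcal/mol, and the endo substituted carbon at oxygen path, -37.7 kcal/mol, about the same; the endo substituted carbon at carbon path, -31.3 kcal/mol, and the exo substituted carbon at carbon path, -31.0 kcal/mol, about the same. Does the reaction energy go along with the barrier here? Among the four paths, in every pair that differs in both, the lower barrier in electronic energy above the separated molecules at ωB97M-V/def2-TZVP//B3LYP-D3(BJ)/def2-SVP in the gas phase goes with the higher reaction energy between the separate, relaxed molecules of the two sides; in one further pair the barrier differs though the reaction energy does not.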